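`CCO[C@H:6]([O:4][CH:1]=[CH2:7])[CH:8]=[CH2:2]`

Look at the ring of atoms in which the bonds change: C7, C1, O4, C6, C8 and C2. In the reactant `CCO[C@H:6]([O:4][CH:1]=[CH2:7])[CH:8]=[CH2:2]` they make an open chain. A vinyl group, C1 and C7, hangs on O4; O4 is bonded to C6, which also bears the ethoxy group; and C6 carries a second vinyl group, C8 and C2. The two chain ends are the methylene carbons C7 and C2.

What has to happen to reach `CCO/[CH:6]=[CH:8]/[CH2:2][CH2:7][CH:1]=[O:4]`? C7-C2 forms and O4-C6 breaks. Around them the double bonds change places. C1-O4 rises to a double bond, and you get the aldehyde. C6-C8 rises to a double bond, and you get the enol ether. C7-C1 drops to a single bond, and C8-C2 drops to a single bond. At the saddle point the reacting atoms form a ring of six atoms, and its shape is a boat.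

Now you need an energy, and an energy needs a convention: what follows is electronic energy at B3LYP-D3(BJ)/def2-SVP in the gas phase wherever nothing else is named, with each barrier counted from the reactant at its lowest located minimum. The saddle point and the minima on both sides were optimised at that level, and every other level named below is a single point on those structures. How high is the barrier there? The calculation finds a barrier in electronic energy above the reactant at its lowest located minimum at B3LYP-D3(BJ)/def2-SVP in the gas phase that comes to 25.0 kcal/mol.

What do the other levels make of the same step, and what do you have to add to or take from that number? Take them by name, one after another. The next entry is a barrier in electronic energy above the reactant at its lowest located minimum at B3LYP/6-31G(d)//B3LYP-D3(BJ)/def2-SVP in the gas phase that comes to 26.2 kcal/mol. With the same basis set you get a barrier in electronic energy above the reactant at its lowest located minimum at B3LYP-D3(BJ)/6-31G(d)//B3LYP-D3(BJ)/def2-SVP in the gas phase that comes to 24.6 kcal/mol. Next in line stands a barrier in electronic energy above the reactant at its lowest located minimum at PBE0-D3(BJ)/def2-TZVP//B3LYP-D3(BJ)/def2-SVP in the gas phase that comes to 27.5 kcal/mol. The closing entry is a barrier in electronic energy above the reactant at its lowest located minimum at ωB97X-D/def2-SVP//B3LYP-D3(BJ)/def2-SVP in the gas phase that comes to 32.9 kcal/mol.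

And the reaction energy? At the geometry's own level the step has a -18.4 kcal/mol reaction energy in electronic energy between the separate, relaxed molecules of the two sides at B3LYP-D3(BJ)/def2-SVP in the gas phase. The computed values go on with a -19.6 kcal/mol reaction energy in electronic energy between the separate, relaxed molecules of the two sides at B3LYP/6-31G(d)//B3LYP-D3(BJ)/def2-SVP in the gas phase and a -18.8 kcal/mol reaction energy in electronic energy between the separate, relaxed molecules of the two sides at B3LYP-D3(BJ)/6-31G(d)//B3LYP-D3(BJ)/def2-SVP in the gas phase. The remaining two are a -19.3 kcal/mol reaction energy in electronic energy between the separate, relaxed molecules of the two sides at PBE0-D3(BJ)/def2-TZVP//B3LYP-D3(BJ)/def2-SVP in the gas phase and a -19.9 kcal/mol reaction energy in electronic energy between the separate, relaxed molecules of the two sides at ωB97X-D/def2-SVP//B3LYP-D3(BJ)/def2-SVP in the gas phase.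

Now the shifts, in the same order. In electronic energy in the gas phase, the change from B3LYP-D3(BJ)/def2-SVP to B3LYP/6-31G(d)//B3LYP-D3(BJ)/def2-SVP raises the barrier, counted from the reactant at its lowest located minimum, by 1.2 kcal/mol. In electronic energy in the gas phase, the change from B3LYP-D3(BJ)/def2-SVP to B3LYP-D3(BJ)/6-31G(d)//B3LYP-D3(BJ)/def2-SVP moves the barrier, counted from the reactant at its lowest located minimum, by 0.4 kcal/mol, which counts as about the same. In electronic energy in the gas phase, the change from B3LYP-D3(BJ)/def2-SVP to PBE0-D3(BJ)/def2-TZVP//B3LYP-D3(BJ)/def2-SVP raises the barrier, counted from the reactant at its lowest located minimum, by 2.5 kcal/mol. In electronic energy in the gas phase, the change from B3LYP-D3(BJ)/def2-SVP to ωB97X-D/def2-SVP//B3LYP-D3(BJ)/def2-SVP raises the barrier, counted from the reactant at its lowest located minimum, by 7.9 kcal/mol.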